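Let us start at the reactant end of the path, with every bond still as drawn. The molecule is `C/[C:4](N[C:2](=O)[OH:1])=[CH:7]/O`. Read it slowly with me. C4 carries a methyl group and a nitrogen, and it is joined by a double bond to C7, which bears a hydroxyl group. The nitrogen leads on to C2, the carbon of a carbamic acid group, and C2 holds a carbonyl oxygen and the hydroxyl oxygen O1.

Now look at the product, `C[C@@:4]1([CH:7](O)[OH:1])N[C:2]1=O`. What is different? C2 is now attached to C4, so C2, C4 and the nitrogen make a ring of three atoms. O1 has left C2 and sits on C7, which now carries two hydroxyl groups. In terms of bonds: C2-C4 forms, C7-O1 forms, C2-O1 breaks, and C4-C7 drops to a single bond. The whole event reads `C/[C:4](N[C:2](=O)[OH:1])=[CH:7]/O>>C[C@@:4]1([CH:7](O)[OH:1])N[C:2]1=O`. The reacting atoms C2, C4, C7 and O1 form a ring of four atoms at the transition state.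

That leaves you with questions that the drawings cannot answer. Which of the two new bonds comes along the path ahead of the other? Where on the path does the top lie? How high is it?

Two conventions are needed to follow the path. On energies, barriers are counted from the minimum at the reactant end of the path; unless something else is named they are given in electronic energy, in the gas phase, at B3LYP-D3(BJ)/def2-SVP. On bonding, the bond orders are of Wiberg's kind, in the IAO basis.

Stand near the start of the stretch and look at the four reacting atoms, above all at the distance from C2 to C4 and from O1 to C7. The calculation finds that at 1% of the stretch of the path in which the bonds change the electronic energy at B3LYP-D3(BJ)/def2-SVP in the gas phase is 37.6 kcal/mol above the minimum at the reactant end of the path, with C2-C4 at 2.07 Å (bond order 0.07), C7-O1 at 2.56 Å (0.01), C2-O1 at 1.37 Å (1.01).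

Next, the sequence. You have two bonds to make; do they come at one pace? In the calculation, along the path C7-O1 lags behind C2-C4. And what of the hydroxyl oxygen, which has to let go of one carbon and take hold of another? Here along the path C2-O1 and C7-O1 change together.

Where is the top? Computed, the transition state lies at 53% of the stretch of the path in which the bonds change. How high is it? The path's own top amounts to an 89.3 kcal/mol barrier in electronic energy above the minimum at the reactant end of the path at B3LYP-D3(BJ)/def2-SVP in the gas phase. A second treatment on the same geometries yields an 86.4 kcal/mol barrier in electronic energy above the minimum at the reactant end of the path at ωB97M-V/def2-TZVP//B3LYP-D3(BJ)/def2-SVP in the gas phase.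

Finally, move on to the product end and look at the same three contacts again: the ring bond from C2 to C4, the bond from O1 to C7, and the gap between O1 and C2. There at 98% of the stretch of the path in which the bonds change the electronic energy at B3LYP-D3(BJ)/def2-SVP in the gas phase is 54.1 kcal/mol above the minimum at the reactant end of the path, with C2-C4 at 1.46 Å (bond order 0.90), C7-O1 at 1.44 Å (0.92), C2-O1 at 2.21 Å (0.07).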